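Student: Given these three reactants, what actually changes in this step, and what does it cost?

Tutor: Which atoms of the drawn reactants change partners? Here is the step as drawn: `c1cc(c2c(cc(cc2)Cl)n1)NCCn1nnc(C2([OH:8])CCCCC2)c1.CC(C)[C:6](=O)[n+:7]1ccc(N2CCCC2)cc1.CC([O-:3])=O>>c1c2nccc(c2ccc1Cl)NCCn1nnc(c1)C1([O:8][C:6](C(C)C)=O)CCCCC1.CC(=O)[OH:3].C1N(CCC1)c1cc[n:7]cc1`. In kind, the step is an acyl transfer from an acyl pyridinium ion to an alcohol, with a carboxylate taking the proton.

Let us read the structures. In the substrate, the hydroxyl group stands on a carbon of a six-membered ring, and that carbon also carries a five-membered ring with three nitrogens. O8 is the hydroxyl oxygen, and H8 is its hydrogen. In the second reactant, C6 is a carbonyl carbon that bears an isopropyl group and is bonded to N7, the ring nitrogen with the formal positive charge. Opposite N7 on that ring stands the pyrrolidine ring. O3 is the acetate oxygen with the formal negative charge.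

Comparing the two sides of the arrow gives the list. Two bonds form, O8-C6 and H8-O3, and two break, C6-N7 and O8-H8. In the products, O8 bears the isobutyryl group, the former H8 sits on O3, and N7 is a neutral ring nitrogen.

What are the lengths of these four bonds in each picture? The calculation places C6-N7 at 1.46 Å at the path's reactant end, next to O8-H8 at 1.00 Å at the path's start. The other pair stands with an O8-C6 separation of 1.35 Å at the product end of the path, next to H8-O3 at 0.98 Å at the product end of the path. The third picture has 1.90 Å for O8-C6 and 1.19 Å for H8-O3 and 1.54 Å for C6-N7 and 1.23 Å for O8-H8 at the saddle.

Lengths alone leave another question open: how much of each bond is present at that saddle point? Note that Wiberg bond orders were computed with GFN2-xTB. Around C6, the optimised structure has an O8-C6 bond order of 0.38 at the saddle point and a C6-N7 bond order of 0.81. Around H8, it shows an O8-H8 bond order of 0.37 and an H8-O3 bond order of 0.45.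

Now your question about the cost: how high is the climb, and where does the step come out?

OrbMol v2 (a neural network potential) produced energies and structures. The potential imitates ωB97M-V in def2-TZVPD. Electronic energies were corrected by a small network trained on like steps at the potential's target DFT level. Note that the measure is gas-phase electronic energy, from the minimum at the start of the path; at the reactant end the molecules form a single complex. For this step, the computation finds a 12.0 kcal/mol barrier. Read from left to right, the step has a reaction energy that comes to -16.6 kcal/mol from start to end of the path, with the products still together as one complex. The start is one located arrangement of the partners, in one conformer, which need not be the lowest. The electronic energies hold no zero-point energy, and a hydrogen moves in this step. At the end of this path the pyridine has left the carbon; a shallow tetrahedral adduct on the way is not ruled out at the reference level.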